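The forecaster's first thought was of the group that should travel around the ring. The drawing is this: `C[C:6](=O)[C@:4]1(C)[CH:3]=[CH:9][C:8](C(=O)C(F)(F)F)=[CH:5]1>>C[C:6](=O)[C@@H:5]1[C:4](C)=[CH:3][CH:9]=[C:8]1C(=O)C(F)(F)F`.

The step drawn here, read from left to right, is a [1,5]-sigmatropic shift of an acyl group around a cyclopentadiene ring.

What changes in the drawing? On the left, C6, the carbonyl carbon of the acetyl group, is bonded to C4, which also carries a methyl group. The ring holds five carbons, C4, C3, C9, C8 and C5, and a trifluoroacetyl group sits on C8. On the right, C6 is bonded to C5 and the methyl group is still on C4. So C6-C4 breaks and C6-C5 forms. In the drawing, C4-C3 and C8-C9 rise to double bonds, while C5-C8 and C9-C3 drop to single bonds.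

How hard should the move be? The forecaster reasoned that the acetyl carbonyl could take up electron density from the ring in a bridged arrangement, and that this would make the walk easy. It expected the trifluoroacetyl group on C8 to pull electron density from the ring and to nudge the barrier upward. The forecaster concluded that this should still be a facile walk.

What should the transition state look like? The forecaster pictured C6 bridging C4 and C5 almost evenly, with both partial bonds stretched. It reasoned that the product should lie below the reactant. It expected that to keep C6-C4 a touch shorter than C6-C5. The forecaster concluded that the transition state should be central.

How long are the two partial bonds at the saddle point? The calculation has C6-C4 measuring 1.57 Å at the reactant end of the path and C6-C4 measuring 2.01 Å at the transition state. The forecast of 2.15 Å for C6-C4 came out 0.14 Å too long, which counts as a hit. Turning to the new bond, the path ends with C6-C5 measuring 1.56 Å at the product end of the path, and the saddle point has C6-C5 measuring 2.06 Å at the transition state. The forecast of 2.22 Å for C6-C5 came out 0.16 Å too long. C6-C4 at the transition state, 2.01 Å, is shorter than C6-C5, 2.06 Å.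

How far have these two bonds come? Charges are IAO charges and bond orders are Wiberg bond orders in the IAO basis, at B3LYP-D3(BJ)/def2-SVP. The saddle point carries a bond order of 0.39 for C6-C4 at the transition state and a bond order of 0.30 for C6-C5. C6-C4 stands at 57% of its change in bond order, and C6-C5 stands at 33% of its change in bond order. C6-C4 is further along than C6-C5 at the transition state. The two forming and breaking bonds have made 45% of their change in bond order on average at the transition state. The blind forecast that the transition state would be central holds: the saddle point is central.

What do the ring bonds do meanwhile? The saddle point has a bond order of 1.25 for C4-C3 at the transition state and a bond order of 1.26 for C8-C9. The other two ring bonds stand at a bond order of 1.34 for C5-C8 and a bond order of 1.56 for C9-C3. Along the path the bonds change in one stage.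

How high is the climb? Unless something else is named, an energy here is an electronic energy at PBE0-D3(BJ)/def2-TZVP on geometries from B3LYP-D3(BJ)/def2-SVP in the gas phase, and a barrier is counted from the reactant at its lowest located minimum. For the step as drawn, the calculation gives a reaction energy of -8.0 kcal/mol in electronic energy between the separate, relaxed molecules of the two sides at PBE0-D3(BJ)/def2-TZVP//B3LYP-D3(BJ)/def2-SVP in the gas phase. The climb to the saddle point comes to a barrier of 21.3 kcal/mol in electronic energy above the reactant at its lowest located minimum at PBE0-D3(BJ)/def2-TZVP//B3LYP-D3(BJ)/def2-SVP in the gas phase. The blind forecast of 23.0 kcal/mol for the barrier in electronic energy above the reactant at its lowest located minimum at PBE0-D3(BJ)/def2-TZVP//B3LYP-D3(BJ)/def2-SVP in the gas phase came out 1.7 kcal/mol too high, which counts as a hit.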